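Let us begin with the groups on the reacting atoms, and here is the reaction that carries them: `Clc1ccc([C:2]#[N+:3][S-:9])cc1.CCO[C:5]#[CH:4]>>CCO[c:5]1[c:2](-c2ccc(Cl)cc2)[n:3][s:9][cH:4]1`. Take the left-hand molecule. C2 bears a benzene ring with a chlorine para to it, and C2 is triple-bonded to N3, which carries a formal plus charge. Beyond N3 stands S9, with a formal minus charge and no further substituent. You are looking at a chain of three atoms with an aryl group at one end and a bare sulfur at the other.

What sits on the second molecule? Its reacting atoms are the two alkyne carbons. C5 bears the oxygen of an ethoxy group, and C4 bears a hydrogen.

Now, where do the ends of the chain go? Read it off the product. C2 has a new bond to C5, the carbon with the ethoxy group, and S9 has a new bond to C4, the carbon with the hydrogen. So two bonds form in this step, C2-C5 and S9-C4. What kind of ring do you get? The product holds a five-membered ring with nitrogen and sulfur side by side. Walk round it and you pass C5, C2, N3, S9 and C4, then return to C5. The aryl group and the ethoxy group stand on neighbouring ring carbons, and the formal charges of the left-hand molecule are gone as drawn. Every atom of the two molecules is still there in the product.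

How high is the barrier to this ring closure?

Energies are electronic, at B3LYP-D3(BJ)/def2-SVP; the barrier is counted from the complex of the two partners; each number in a solvent rests on single points at the gas-phase geometries and is set against the gas phase; 0.5 kcal/mol or less counts as about the same. The calculation gives this step a barrier of 16.5 kcal/mol in the gas phase. For acetonitrile, the conductor-like model raises the barrier by 1.5 kcal/mol; SMD raises it by 1.5 kcal/mol. C4 carries its hydrogen from the start of the step to the end. For toluene, the conductor-like model raises the barrier by 0.8 kcal/mol; SMD raises it by 0.8 kcal/mol. Acetonitrile leaves the barrier 0.7 kcal/mol above where toluene leaves it, both in the conductor-like model. The chlorine and the ethyl group take no part in the bonds that change. The charges are IAO charges. The labelled atoms are, as drawn, C2, N3 and S9 of the left-hand molecule and C5 and C4 of the alkyne: C2-C5 and S9-C4 form, and C2-N3 and C5-C4, triple on the left, stand as ring bonds on the right. At the transition state the labelled atoms bear about as much charge, signs aside, as at the reactant end of the path. In every 100 steps computed alike whose labelled atoms bear about as much charge, signs aside, at the transition state, acetonitrile in the conductor-like model lowers the barrier in 46, raises it in 18 and leaves it about the same in 36: this step belongs to the 18 with the higher barrier; in SMD acetonitrile raises this step's barrier.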